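In `COC(=O)c1ccc(S[C:1]([O:8][CH2:9][CH:7]=[CH2:4])=[S:6])cc1>>COC(=O)c1ccc(S[C:1](=[O:8])[S:6][CH2:4][CH:7]=[CH2:9])cc1`, S6-C4 forms. O8-C9 breaks in the same step. The step drawn here, read from left to right, is a concerted [3,3] rearrangement of an O-allylic thiono compound to the S-allylic thiolo compound. The reactant, `[CH2:4]=[CH:7][CH2:9][O:8][C:1](=[S:6])Sc1ccc(C(=O)OC)cc1`, is built on C1, a carbon that carries three heteroatoms: S6 through a double bond, O8 through a single bond, and an unlabelled sulfur atom through a single bond. That unlabelled sulfur joins C1 to a benzene ring, and the ring carries a methyl ester group para to the sulfur. O8 bears an allyl chain. Its methylene carbon C9 is bonded to O8, its methine carbon C7 stands next to C9, and its terminal methylene carbon C4 is joined to C7 by a double bond. The atoms S6 and C4 are linked in the reactant only through the chain of C1, O8, C9 and C7.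

The product is `[CH2:9]=[CH:7][CH2:4][S:6][C:1](=[O:8])Sc1ccc(C(=O)OC)cc1`. Its new bond is S6-C4, which places the allyl chain on sulfur, with C4 as the methylene carbon attached to S6. C1-O8 rises to a double bond, and S6-C1 drops to a single bond. C1 is now a carbonyl carbon bearing O8 and two sulfur atoms. In the chain, C9-C7 rises to a double bond and C7-C4 drops to a single bond, which leaves C9 as the terminal methylene carbon.

Geometries from B3LYP-D3(BJ)/def2-SVP; on them electronic energies in the gas phase, barriers from the reactant at its lowest located minimum. The path computed for this step runs through the boat saddle point. Between B3LYP/def2-SVP and B3LYP-D3(BJ)/def2-SVP this step's barrier moves by -0.6 kcal/mol: from 26.3 kcal/mol to 25.7 kcal/mol. Eight of ten of the 201 steps of its class computed alike show a move between -3.5 kcal/mol and -1.0 kcal/mol, with a median of -2.2 kcal/mol: this step lies over the upper end of that span. Take the barrier at B3LYP/def2-SVP of a next step computed alike and add the median of its class; the barrier at B3LYP-D3(BJ)/def2-SVP should lie within 1.3 kcal/mol of that: of the steps counted, eight of ten or more bear that out. Taken as it is, this step's barrier at B3LYP/def2-SVP misses the one at B3LYP-D3(BJ)/def2-SVP by 0.6 kcal/mol; adding the median gives 24.1 kcal/mol and leaves 1.6 kcal/mol: outside the allowance; here the barrier at B3LYP/def2-SVP taken as it is lies nearer than the sum. This step belongs to the 201 steps counted.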